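Let's put the step on the board: `C1CC1[N+:7](=[CH2:1])[O-:4].C/[N:3]=[CH:9]/CC(F)F>>C[N:3]1[O:4][N:7](C2CC2)[CH2:1][C@H:9]1CC(F)F`. On the left, N7 carries a cyclopropyl group and the oxygen O4, and it is doubly bonded to the methylene end C1. Formally, N7 bears the positive charge and O4 the negative one. In the partner, N3 carries a methyl group and is doubly bonded to C9, and C9 carries a hydrogen and a difluoroethyl group. Two bonds form, C1-C9 and O4-N3. C1-N7 drops to a single bond, and C9-N3 drops to a single bond. In the product, N3, O4, N7, C1 and C9 make up a five-membered ring, with the cyclopropyl group still on N7 and the methyl group still on N3.

The step drawn here, read from left to right, is a 1,3-dipolar cycloaddition of a nitrone to an imine. This way round is one of two ways in which these two partners could add; calculation alone does not settle which way such partners take in an experiment.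

We optimise the exo saddle point and the minima on both sides at B3LYP-D3(BJ)/def2-SVP, and every other level is a single point on those geometries. How high does the saddle point stand at each level? And how far apart do the levels put it?

Unless something else is named, an energy here is an electronic energy at B3LYP-D3(BJ)/def2-SVP in the gas phase and a barrier is counted from the separated molecules. For this saddle point, we begin with a barrier that comes to 13.1 kcal/mol above the separated molecules, in electronic energy at B3LYP-D3(BJ)/def2-SVP in the gas phase. The first single point yields a barrier that comes to 21.8 kcal/mol above the separated molecules, in electronic energy at M06-2X/def2-TZVP//B3LYP-D3(BJ)/def2-SVP in the gas phase. The second brings us to a barrier that comes to 18.1 kcal/mol above the separated molecules, in electronic energy at ωB97X-D/6-311+G(d,p)//B3LYP-D3(BJ)/def2-SVP in the gas phase.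

Now the reaction energies, with the ring product set against its two reactants. We start this list with a reaction energy of 0.3 kcal/mol between the separate, relaxed molecules of the two sides, in electronic energy at B3LYP-D3(BJ)/def2-SVP in the gas phase. Next on the board goes a reaction energy of -0.4 kcal/mol between the separate, relaxed molecules of the two sides, in electronic energy at M06-2X/def2-TZVP//B3LYP-D3(BJ)/def2-SVP in the gas phase. Then we write down a reaction energy of -1.2 kcal/mol between the separate, relaxed molecules of the two sides, in electronic energy at ωB97X-D/6-311+G(d,p)//B3LYP-D3(BJ)/def2-SVP in the gas phase.

Back to the saddle point, and to the distance between the levels, taken in the same order. With B3LYP-D3(BJ)/def2-SVP as the reference, M06-2X/def2-TZVP//B3LYP-D3(BJ)/def2-SVP gives a barrier, counted from the separated molecules, that is 8.7 kcal/mol higher, in electronic energy in the gas phase. Then we turn to the second single point: with B3LYP-D3(BJ)/def2-SVP as the reference, ωB97X-D/6-311+G(d,p)//B3LYP-D3(BJ)/def2-SVP gives a barrier, counted from the separated molecules, that is 5.0 kcal/mol higher, in electronic energy in the gas phase.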